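Student: One reaction, and I keep meeting several numbers for its barrier. Which of them is the barrier?

Tutor: Let us take one case and begin with the structures: `FC(F)(F)[C:8]([CH:1]=[CH2:7])=[CH2:4].O=C1CC[CH:9]=[C:6]1Br>>O=C1CC[C@@H:9]2[CH2:7][CH:1]=[C:8](C(F)(F)F)[CH2:4][C@:6]12Br`. In the open-chain partner, the trifluoromethyl group sits on C8, an inner carbon of the chain C4, C8, C1, C7. C4 and C7 are methylene ends, and C1 carries one hydrogen. In the ring partner, bromine sits on C6, which is bonded to the carbonyl carbon, while C9 carries one hydrogen. The step drawn here, read from left to right, is a Diels-Alder reaction. C7-C9 forms and C4-C6 forms. C1-C8 rises to a double bond, C7-C1 drops to a single bond, C8-C4 drops to a single bond, and C9-C6 drops to a single bond. At the transition state the reacting atoms form a ring of six atoms, endo.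

How high does that saddle point stand, in which kind of energy, and above what? We need a convention first: energies are given in electronic energy at ωB97M-V/def2-TZVP//B3LYP-D3(BJ)/def2-SVP in the gas phase, unless something else is named, and a barrier is counted from the separated molecules. On that convention the calculation places the step at a barrier in electronic energy above the separated molecules at ωB97M-V/def2-TZVP//B3LYP-D3(BJ)/def2-SVP in the gas phase that comes to 18.4 kcal/mol.

Now we walk from one kind of energy to the next. With zero-point energy counted in, the step shows a barrier in electronic energy with zero-point energy above the separated molecules at ωB97M-V/def2-TZVP//B3LYP-D3(BJ)/def2-SVP in the gas phase that comes to 19.9 kcal/mol. Enthalpy comes next, with a barrier in enthalpy above the separated molecules at ωB97M-V/def2-TZVP//B3LYP-D3(BJ)/def2-SVP in the gas phase that comes to 19.3 kcal/mol.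

The next quantity is the one that enters the rate of a step: the height of the transition state over where the molecules begin, with temperature and the spread over thermal states taken into account. Here the harmonic treatment yields a barrier in free energy (harmonic, 1 atm) above the separated molecules at ωB97M-V/def2-TZVP//B3LYP-D3(BJ)/def2-SVP in the gas phase that comes to 33.3 kcal/mol. Treating the low modes after Grimme, we reach a barrier in free energy (low modes after Grimme, 1 atm) above the separated molecules at ωB97M-V/def2-TZVP//B3LYP-D3(BJ)/def2-SVP in the gas phase that comes to 34.4 kcal/mol. Turning to the other standard state, the harmonic treatment gives a barrier in free energy (harmonic, 1 M) above the separated molecules at ωB97M-V/def2-TZVP//B3LYP-D3(BJ)/def2-SVP in the gas phase that comes to 31.4 kcal/mol. The treatment after Grimme then gives a barrier in free energy (low modes after Grimme, 1 M) above the separated molecules at ωB97M-V/def2-TZVP//B3LYP-D3(BJ)/def2-SVP in the gas phase that comes to 32.5 kcal/mol.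

From where is the barrier counted? Starting from the complex of the two partners, the step has a barrier in electronic energy above the complex of the two partners at ωB97M-V/def2-TZVP//B3LYP-D3(BJ)/def2-SVP in the gas phase that comes to 24.7 kcal/mol. The same starting point also carries a barrier in free energy (harmonic, 1 atm) above the complex of the two partners at ωB97M-V/def2-TZVP//B3LYP-D3(BJ)/def2-SVP in the gas phase that comes to 28.0 kcal/mol.

How far apart do the two zeros lie? Counted from the complex of the two partners the barrier in electronic energy at B3LYP-D3(BJ)/def2-SVP in the gas phase is 8.8 kcal/mol higher than counted from the separated molecules. Keep basis-set superposition in mind: with a double-zeta basis, partners that sit close use each other's basis functions, so the complex and the saddle point both come out a few kcal/mol too low relative to the separated molecules.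

Now for where the step leads. The step has a -40.5 kcal/mol reaction energy in electronic energy between the minima at the two ends of the path at ωB97M-V/def2-TZVP//B3LYP-D3(BJ)/def2-SVP in the gas phase. It also has a -37.9 kcal/mol reaction energy in electronic energy between the minima at the two ends of the path at B3LYP-D3(BJ)/def2-SVP in the gas phase.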